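What stands on the reacting atoms can be read from the reaction as drawn: `C/[N:3]=[C:9](\N)[C:2](=[O:1])[NH:7]N>>C[N:3]([C:9](N)=[C:2]=[O:1])[NH:7]N`.

The class of this step gathers steps that start from one molecule, drawn from a public data set and recomputed at one level, in each of which, as here, a nitrogen-nitrogen bond forms, a carbon-nitrogen bond breaks, a carbon-carbon single bond becomes a double bond and a carbon-nitrogen double bond becomes a single bond. The class takes in which changing bonds share an atom and leaves out all else in a structure; in size the members go up to 9 non-hydrogen atoms.

What is the reactant? It is one open-chain molecule, a hydrazide whose carbonyl carbon C2 carries an amidine carbon. C2 holds O1 by a double bond and is bonded to N7 and to C9. N7 bears one hydrogen and a terminal amino group. C9 bears an amino group of its own and is double-bonded to N3, and N3 carries a methyl group.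

Which bonds change between these atoms? N7-C2 breaks and N7-N3 forms. C2-C9 rises to a double bond, and C9-N3 drops to a single bond.

What do the reacting atoms form at the saddle point? There N7, N3, C9 and C2 form a four-membered ring, and O1 lies outside it.

What is new in the product? It is a ketene, with C2 doubly bonded to both C9 and O1. C9 now bears its amino group, N3 and the double bond to C2. N3 now bears the methyl group, C9 and N7, and it stands at the end of a chain of three nitrogen atoms: N3, N7 and the terminal amino nitrogen.

Both barriers count from the minimum at the reactant end of the path, at B3LYP-D3(BJ)/def2-SVP, with geometries and harmonic frequencies of that level, as an ideal gas at 298.15 K and 1 atm; in this class one molecule passes through the saddle point. To reach a free energy of activation the electronic barrier is corrected for zero-point energy, for thermal enthalpy and, through minus the temperature times its change, for entropy. The electronic barrier of this step, 97.0 kcal/mol, becomes 96.5 kcal/mol in free energy: the correction amounts to -0.5 kcal/mol. 56 steps counted for the class: a median correction of -1.5 kcal/mol, four in five between -2.5 kcal/mol and -0.6 kcal/mol; this step's correction lies over that range. With only the electronic barrier of a further step in hand: take off 1.5 kcal/mol, keep 1.0 kcal/mol as margin; at least four of five counted steps lay inside. Applied here the rule yields 95.5 kcal/mol, the calculation 96.5 kcal/mol; that leaves 1.0 kcal/mol, which is inside the margin; the margin is the greater distance from the median to an end of the range, so a step past the end nearer the median may still fall inside it.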